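Let us start with what sits on the board. The first molecule is `[CH:7]#[N+:1][CH2-:8]`. N1 carries a formal positive charge and stands between two carbons: C7, which bears one hydrogen and is triple-bonded to N1, and C8, a methylene carbon with a formal negative charge. The second molecule is `CCO[C:9]#[CH:6]`. Its two alkyne carbons differ plainly: C9 carries the ethoxy group through oxygen, and C6 carries a single hydrogen.

Two carbon ends meet two carbon ends, and we can join them in two ways. We draw path 2 as `[CH:7]#[N+:1][CH2-:8].CCO[C:9]#[CH:6]>>CCO[C:9]1=[CH:6][CH2:8][N:1]=[CH:7]1`. Here C7-C9 forms and C8-C6 forms, and the ethoxy-bearing carbon ends up bonded to C7. We draw path 1 as `[CH:7]#[N+:1][CH2-:8].CCO[C:9]#[CH:6]>>CCO[C:9]1=[CH:6][CH:7]=[N:1][CH2:8]1`. Here C7-C6 forms and C8-C9 forms, and the ethoxy-bearing carbon ends up bonded to the methylene carbon. Each product has a five-membered ring, and the triple bond of the alkyne is drawn double in both, as is the N1-C7 triple bond.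

What would one expect from these drawings alone? The forecaster reasoned that the oxygen lone pair would push electron density onto C6 and make it the nucleophilic carbon of the alkyne. It reasoned that C9 could carry positive character. The forecaster thought that C8 would be the most nucleophilic centre of the ylide, and that C7 would accept electron density more readily, but this ranking is probably mistaken, as the nucleophilic end of a simple nitrile ylide is usually the nitrile carbon, here C7. The forecaster expected complementary pairs on path 1, with C8 meeting C9 and C7 meeting C6. On the forecaster's premise, path 2 should pair like with like, with the anionic carbon set against the electron-rich carbon. The forecaster thought that the path 1 product would gain from conjugation between its two double bonds, and that part of this stabilization would be felt at the transition state. The forecaster expected that path 1 would have the lower barrier.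

What follows is electronic energy at ωB97M-V/def2-TZVP on geometries from B3LYP-D3(BJ)/def2-SVP in the gas phase, with each barrier counted from the separated molecules, wherever nothing else is named. On the barriers, the blind forecast that path 1 would have the lower barrier does not hold: the barrier in electronic energy above the separated molecules at ωB97M-V/def2-TZVP//B3LYP-D3(BJ)/def2-SVP in the gas phase on path 1, 9.2 kcal/mol, and that on path 2, 8.5 kcal/mol, are about the same.

Now we walk each path up to its saddle point and look at the new bonds. Bond orders are Wiberg bond orders in the IAO basis and charges are IAO charges, at B3LYP-D3(BJ)/def2-SVP. C7-C9 has made 20% of its change in bond order at the transition state of path 2, and C8-C6 has made 17% of its change in bond order. We can put the pair in sequence as well: C7-C9 and C8-C6 are about equally far along at the transition state of path 2. We turn to the other pair of bonds on the board. C7-C6 has made 17% of its change in bond order at the transition state of path 1, and C8-C9 has made 21% of its change in bond order. The same question goes to this pair: at the transition state of path 1, C8-C9 and C7-C6 are about equally far along. Where do these saddle points stand between the separated molecules and the ring? The transition state is early in both paths.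

So where does that leave the fork? The barrier in electronic energy above the separated molecules at ωB97M-V/def2-TZVP//B3LYP-D3(BJ)/def2-SVP in the gas phase of path 2 and that of path 1 lie 0.7 kcal/mol apart, which counts as about the same. Path 2 and path 1 lie too close to name a winner.

We can still ask how the two saddle points differ at the carbon ends of the first molecule. At the triple-bonded end, the charge on C7 at the transition state of path 1, -0.13 e, is more negative than that at the transition state of path 2, -0.10 e. At the methylene end, the charge on C8 at the transition state of path 1, -0.22 e, and that at the transition state of path 2, -0.23 e, are about the same.

We can set a second pair of barriers beside the first, and the barrier in electronic energy above the separated molecules at B3LYP-D3(BJ)/def2-SVP in the gas phase on path 1, 7.3 kcal/mol, and that on path 2, 6.8 kcal/mol, are about the same. Finally we compare the two rings at the far end of the paths, where the reaction energy in electronic energy between the separate, relaxed molecules of the two sides at ωB97M-V/def2-TZVP//B3LYP-D3(BJ)/def2-SVP in the gas phase on path 2, -104.6 kcal/mol, is higher than that on path 1, -106.6 kcal/mol.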